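`C[C@H:2]1C[C@H:5]1[CH2:6][CH:8]=[O:1]`

Which atoms take part? At the saddle point the reacting atoms form a ring of five: O1, C8, C6, C2 and C5. The step is `C[C@H:2]1C[C@H:5]1[CH2:6][CH:8]=[O:1]>>C[C@H:2]1C[C@@H:5]([O+:1]=[CH-:8])[CH2:6]1`, and the drawn structures say what has to happen inside that ring.

In `C[C@H:2]1C[C@H:5]1[CH2:6][CH:8]=[O:1]` C2 and C5 are neighbours in a three-membered ring, C5 carries the methylene C6, and C6 carries the aldehyde carbon C8 with its oxygen O1. In `C[C@H:2]1C[C@@H:5]([O+:1]=[CH-:8])[CH2:6]1` the ring has four members and C6 is one of them. So C2-C5 breaks and C2-C6 forms. The aldehyde group changes its point of attachment as well: C6-C8 breaks and C5-O1 forms. The product is drawn with a positive formal charge on O1 and a negative one on C8, where the reactant has none.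

Four bonds change in the same step. How high is the saddle point that such a reshuffle must cross, and how much of that figure belongs to the level chosen? Before any figure can be read, the convention has to be known: barriers are counted from the minimum at the reactant end of the path; unless something else is named they are given in electronic energy, in the gas phase, at B3LYP-D3(BJ)/def2-SVP. The saddle point and the minima on both sides of it were optimised at that level, and every other level is a single point on those structures.

What do the three levels give for the climb? According to the calculation, keeping the structures of the saddle point and of the minima on both sides as B3LYP-D3(BJ)/def2-SVP gave them, the barrier in electronic energy above the minimum at the reactant end of the path in the gas phase is 108.3 kcal/mol at B3LYP-D3(BJ)/def2-SVP, 111.6 kcal/mol at M06-2X/def2-TZVP and 110.0 kcal/mol at ωB97M-V/def2-TZVP.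

How does each of the other two levels stand against the geometry's own? The calculation finds that in electronic energy in the gas phase, the change from B3LYP-D3(BJ)/def2-SVP to M06-2X/def2-TZVP//B3LYP-D3(BJ)/def2-SVP raises the barrier, counted from the minimum at the reactant end of the path, by 3.3 kcal/mol. It also finds that in electronic energy in the gas phase, the change from B3LYP-D3(BJ)/def2-SVP to ωB97M-V/def2-TZVP//B3LYP-D3(BJ)/def2-SVP raises the barrier, counted from the minimum at the reactant end of the path, by 1.7 kcal/mol.

And where does the product end of the path lie? At the geometry's own level the calculation gives a 61.6 kcal/mol reaction energy in electronic energy between the minima at the two ends of the path at B3LYP-D3(BJ)/def2-SVP in the gas phase. Next comes a 61.4 kcal/mol reaction energy in electronic energy between the minima at the two ends of the path at M06-2X/def2-TZVP//B3LYP-D3(BJ)/def2-SVP in the gas phase. The remaining level yields a 58.5 kcal/mol reaction energy in electronic energy between the minima at the two ends of the path at ωB97M-V/def2-TZVP//B3LYP-D3(BJ)/def2-SVP in the gas phase.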